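`CO[C:6]1(OC)[N:2]=[N:7][C:8](CC=O)(CC=O)[O:9]1`

A: How much does the barrier of this step depend on the level of theory?

B: Let us start with the drawing and take the atoms one by one. C6 carries two methoxy groups and is bonded to N2 and to the ring oxygen O9. C8 carries two arms, each a methylene group that ends in an aldehyde group, and is bonded to N7 and to O9. The ring has five members: C6, N2, N7, C8 and O9.

Written out with its labels, the step runs `CO[C:6]1(OC)[N:2]=[N:7][C:8](CC=O)(CC=O)[O:9]1>>CO[C:6](OC)=[O+:9][C-:8](CC=O)CC=O.[N:2]#[N:7]`. The step drawn here, read from left to right, is a loss of dinitrogen from a 2,5-dihydro-1,3,4-oxadiazole to a short-lived carbonyl ylide.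

Two bonds break, C6-N2 and N7-C8. N2 and N7 leave as dinitrogen, whose N2-N7 bond is drawn triple where the ring has it double. C6-O9 rises to a double bond, and the drawn product carries a formal positive charge on O9 and a formal negative charge on C8. C6 keeps both methoxy groups, and C8 keeps both arms.

The saddle point between these structures and the minima on both sides were optimised at B3LYP-D3(BJ)/def2-SVP; every other level here is a single point on those geometries. That leaves two open questions. What does a change of level do to the barrier? And how high is the barrier at each level?

Unless something else is named, an energy here is an electronic energy at B3LYP-D3(BJ)/def2-SVP in the gas phase, and a barrier is counted from the reactant at its lowest located minimum. Start with the level that keeps the basis set. In electronic energy in the gas phase, the change from B3LYP-D3(BJ)/def2-SVP to B3LYP/def2-SVP//B3LYP-D3(BJ)/def2-SVP moves the barrier, counted from the reactant at its lowest located minimum, by 0.3 kcal/mol, which counts as about the same. Next comes the level with the other basis set. In electronic energy in the gas phase, the change from B3LYP-D3(BJ)/def2-SVP to B3LYP-D3(BJ)/def2-TZVP//B3LYP-D3(BJ)/def2-SVP lowers the barrier, counted from the reactant at its lowest located minimum, by 2.8 kcal/mol.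

Now for the barriers themselves, beginning at the level of the geometries and then taking the others in the same order. On the geometries optimised at B3LYP-D3(BJ)/def2-SVP, the saddle point's and those of the minima on both sides, the barrier in electronic energy above the reactant at its lowest located minimum in the gas phase comes to 25.3 kcal/mol at B3LYP-D3(BJ)/def2-SVP, 25.6 kcal/mol at B3LYP/def2-SVP and 22.5 kcal/mol at B3LYP-D3(BJ)/def2-TZVP.

The two sides of the step remain to be compared: `COC1(OC)N=NC(CC=O)(CC=O)O1` on the left, `COC(OC)=[O+][C-](CC=O)CC=O` and `N#N` on the right. The calculation has a 30.3 kcal/mol reaction energy in electronic energy between the separate, relaxed molecules of the two sides at B3LYP-D3(BJ)/def2-SVP in the gas phase. Beside it stands a 26.7 kcal/mol reaction energy in electronic energy between the separate, relaxed molecules of the two sides at B3LYP/def2-SVP//B3LYP-D3(BJ)/def2-SVP in the gas phase. The last of the three entries is a 24.4 kcal/mol reaction energy in electronic energy between the separate, relaxed molecules of the two sides at B3LYP-D3(BJ)/def2-TZVP//B3LYP-D3(BJ)/def2-SVP in the gas phase. Outside that comparison, ωB97M-V/def2-TZVP, which benchmarks usually find more accurate, gives this step a barrier of 35.8 kcal/mol on the same geometries. ωB97M-V/def2-TZVP also gives this step a reaction energy of +34.1 kcal/mol, though there it is not clearly the better level.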